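What changes between the left and the right side of this step, atom by atom?

Let us read the groups at the reacting atoms off the drawing: `COC(=O)Oc1ccc[c:4]([O:6]/[C:1](C)=[N:5]/C)c1>>COC(=O)Oc1ccc[c:4]([N:5](C)[C:1](C)=[O:6])c1`. C4 is a carbon of a benzene ring, and both positions ortho to it carry hydrogen. A methyl carbonate group stands on the same ring, meta to C4, with one ring carbon between it and C4. C1 carries a methyl group, and N5 carries a methyl group as well. As drawn, from left to right, this step is a Chapman rearrangement.

On the left stands an aryl imidate: the ring is tied through O6 to C1, and C1 is doubly bonded to N5. On the right stands a tertiary amide, an isomer of that molecule: the ring is tied directly to N5, and C1 is doubly bonded to O6. At the ring carbon, C4-N5 forms and is the new bond of the product side. C4-O6 breaks and is gone from the product side. Within the side chain, O6-C1 rises to a double bond, and C1-N5 drops to a single bond. On the left, N5 is an imine nitrogen with two bonded neighbours; on the right it has three, C4 among them. O6 has two bonded neighbours on the left, and on the right it is a terminal carbonyl oxygen, bonded to C1 alone.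

Throughout this class one molecule becomes another; geometries, harmonic frequencies and energies are all computed at B3LYP-D3(BJ)/def2-SVP in the gas phase; a reaction energy here is the product side's energy less the reactant side's, taken between the reactant and the product, each at its lowest located minimum. The electronic reaction energy of this step, -22.1 kcal/mol, becomes -21.3 kcal/mol with zero-point energy: the correction amounts to +0.8 kcal/mol. Every vibration keeps some energy even at absolute zero, its zero-point energy; the number of molecules stays the same, so no free motion is traded for vibration: the correction comes from vibrations that have grown stiffer or softer. Taking every class together, over 14,077 computed steps in which one molecule becomes another, none larger than 26 non-hydrogen atoms, 0.0 kcal/mol is the median correction, and from -0.9 kcal/mol to +1.8 kcal/mol lie four in five; so a step of no known class is estimated by its electronic reaction energy unchanged, with 1.8 kcal/mol as the margin. Narrowed to this class (151 counted steps) the median correction is +0.6 kcal/mol and four in five fall between +0.3 kcal/mol and +0.8 kcal/mol; this step lies at the upper end of that range. For a further step of the class: add 0.6 kcal/mol to its electronic reaction energy to obtain the one with zero-point energy; margin 0.3 kcal/mol, as far as that range reaches from the median; the two margins come from how far the corrections scatter; the error of the level itself is in neither. On this step the coarser rule adds nothing: -22.1 kcal/mol against -21.3 kcal/mol computed, 0.8 kcal/mol apart, inside the coarser rule's margin of 1.8 kcal/mol. The class's rule yields -22.1 kcal/mol plus 0.6 kcal/mol, that is -21.5 kcal/mol, and leaves 0.2 kcal/mol to the computed -21.3 kcal/mol: inside the class's margin of 0.3 kcal/mol; the nearer estimate is the class's.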